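Start with the drawing: `COC(=O)C[C@@:2]1(C(F)(F)F)[CH2:9][C:3](=O)[O:6]1>>COC(=O)C[C:2](C(F)(F)F)=[CH2:9].O=[C:3]=[O:6]`. The reactant holds a four-membered lactone ring. C2 carries a trifluoromethyl group and a methylene that bears a methyl ester group, and it is also bonded to the ring oxygen O6 and the ring methylene C9. C3 is the carbonyl carbon of the ring, bonded to C9 and O6. Two bonds break, C9-C3 and C2-O6, while C9-C2 and O6-C3 each rise to a double bond.

As drawn, from left to right, this step is a loss of carbon dioxide from a beta-lactone ([2+2] cycloreversion to an alkene).

The forecaster pictured a single transition state with no intermediate. It reasoned that C2 would take up some positive charge. The trifluoromethyl group on C2 should oppose that charge and raise the barrier. The ester side chain should add a smaller effect of the same kind. Opening the small ring should pull the barrier down somewhat. The forecaster judged that the barrier would lie a little above that of simple lactones of this ring size. The forecaster expected the step to release energy with the opening of the ring and the formation of carbon dioxide. The trifluoromethyl group on the new double bond should leave the alkene less stabilized and keep the gain moderate.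

Now the height of the climb. Unless something else is named, an energy here is an electronic energy at ωB97M-V/def2-TZVP on geometries from B3LYP-D3(BJ)/def2-SVP in the gas phase, and a barrier is counted from the reactant at its lowest located minimum. For this saddle point the calculation finds a barrier in electronic energy above the reactant at its lowest located minimum at ωB97M-V/def2-TZVP//B3LYP-D3(BJ)/def2-SVP in the gas phase that comes to 46.9 kcal/mol. The blind forecast of 41.0 kcal/mol for the barrier in electronic energy above the reactant at its lowest located minimum at ωB97M-V/def2-TZVP//B3LYP-D3(BJ)/def2-SVP in the gas phase came out 5.9 kcal/mol too low.

Every barrier needs a starting point, and this path has a second one. That start gives a barrier in electronic energy above the minimum at the reactant end of the path at ωB97M-V/def2-TZVP//B3LYP-D3(BJ)/def2-SVP in the gas phase that comes to 46.9 kcal/mol.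

The same geometries can also go to other levels of theory. With the saddle point and the minima on both sides kept as optimised at B3LYP-D3(BJ)/def2-SVP, the barrier in electronic energy above the reactant at its lowest located minimum in the gas phase comes to 41.3 kcal/mol at B3LYP-D3(BJ)/def2-SVP, 41.8 kcal/mol at B3LYP/6-31G(d), 38.8 kcal/mol at B3LYP-D3(BJ)/def2-TZVP and 46.9 kcal/mol at ωB97M-V/def2-TZVP. Shift by shift, in electronic energy in the gas phase, the change from B3LYP-D3(BJ)/def2-SVP to B3LYP/6-31G(d)//B3LYP-D3(BJ)/def2-SVP moves the barrier, counted from the reactant at its lowest located minimum, by 0.5 kcal/mol, which counts as about the same. In electronic energy in the gas phase, the change from B3LYP-D3(BJ)/def2-SVP to B3LYP-D3(BJ)/def2-TZVP//B3LYP-D3(BJ)/def2-SVP lowers the barrier, counted from the reactant at its lowest located minimum, by 2.5 kcal/mol.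

Two solvents come last, each in two models. Going from the gas phase to a conductor-like polarizable continuum model of acetonitrile at B3LYP-D3(BJ)/def2-SVP, in electronic energy, lowers the barrier, counted from the reactant at its lowest located minimum, by 1.4 kcal/mol, and going from the gas phase to the SMD (solvation model based on density) continuum model of acetonitrile at B3LYP-D3(BJ)/def2-SVP, in electronic energy, lowers the barrier, counted from the reactant at its lowest located minimum, by 1.4 kcal/mol. For the other solvent, going from the gas phase to a conductor-like polarizable continuum model of toluene at B3LYP-D3(BJ)/def2-SVP, in electronic energy, moves the barrier, counted from the reactant at its lowest located minimum, by 0.7 kcal/mol, which counts as about the same, and going from the gas phase to the SMD (solvation model based on density) continuum model of toluene at B3LYP-D3(BJ)/def2-SVP, in electronic energy, moves the barrier, counted from the reactant at its lowest located minimum, by 0.6 kcal/mol, which counts as about the same.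

Where does the step lead? The calculation closes with a reaction energy of -13.8 kcal/mol in electronic energy between the minima at the two ends of the path at B3LYP-D3(BJ)/def2-SVP in the gas phase. Its companion figure is a reaction energy of -11.9 kcal/mol in electronic energy between the minima at the two ends of the path at ωB97M-V/def2-TZVP//B3LYP-D3(BJ)/def2-SVP in the gas phase. The last figure is a reaction energy of -7.4 kcal/mol in electronic energy between the separate, relaxed molecules of the two sides at ωB97M-V/def2-TZVP//B3LYP-D3(BJ)/def2-SVP in the gas phase. The blind forecast of -12.0 kcal/mol for the reaction energy in electronic energy between the separate, relaxed molecules of the two sides at ωB97M-V/def2-TZVP//B3LYP-D3(BJ)/def2-SVP in the gas phase came out 4.6 kcal/mol too low.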